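Student: In `[NH:5]=[CH2:3].[H]/N=[C:8](\NO)[C:1](C)=O>>[H]/N=[C:8](\NO)[CH2:3][NH:5][C:1](C)=O`, of the bonds that form or break, has the new bond between the imine nitrogen and the acetyl carbonyl carbon come furthest at the transition state?

Tutor: Start with the drawing. An N-hydroxyamidine carbon bearing an acetyl group meets the simplest imine, a methylene group doubly bonded to a nitrogen that holds one hydrogen. C3-C8 forms, N5-C1 forms and C1-C8 breaks, and the imine ends up inserted between the two carbons as an amide. As for names, partner A is `[H]/N=[C:8](\NO)[C:1](C)=O`, which bears C1 and C8, and partner B is `[CH2:3]=[NH:5]`, which bears C3 and N5. In the calculation, where the path begins, the two partners lie side by side in one complex.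

Bond by bond, the Wiberg order (IAO basis, at B3LYP-D3(BJ)/def2-SVP) at the reactant end of the path, then at the transition state, then at the product end: C3-C8 0.00, 0.24, 0.96; N5-C1 0.01, 0.71, 1.17; C1-C8 0.94, 0.46, 0.00; C3-N5 2.04, 1.42, 1.00.

For the amide bond you asked about, the one from the imine nitrogen N5 to the carbonyl carbon C1, the computed orders say this: of the bonds that form or break, N5-C1, which forms, has come furthest at the transition state, 60% of its change in bond order, and C3-C8, which forms, least, 25%. A synchronicity of 1 would mean that the bonds that form or break (C3-C8, N5-C1 and C1-C8) have all gone through the same share of their change in bond order at the transition state; it is 0.78, and the bonds that only change their order are not counted in it.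

Again reactant end, transition state, product end of the path: the labelled atoms' IAO charges, at B3LYP-D3(BJ)/def2-SVP, in e: C8 0.22, 0.08, 0.23; C1 0.38, 0.41, 0.43; N5 -0.40, -0.36, -0.35; C3 -0.08, -0.01, -0.16.

C8 is the amidine carbon, which holds the imino nitrogen and the hydroxyamino group and exchanges its acetyl neighbour for the methylene carbon; at the transition state C8 is more negative than at the reactant end of the path, by 0.14 e, and than at the product end, by 0.15 e. Counting the methylene group and its nitrogen as one fragment, partner B as a whole bears a net charge of +0.24 e at the transition state: it has given up that much negative charge to the other partner.

Added up over the changing bonds that end at one atom, the Wiberg orders at the reactant end of the path, at the transition state and at the product end come to: C8 (C3-C8 and C1-C8): 0.94, 0.70, 0.96, lowest at the transition state.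

Lowest at the transition state, by 0.10 or more against both ends, in 95, neither lowest nor highest by that much in 5, highest in 0: that is how the sum of the orders of an atom's changing bonds stands in every 100 labelled atoms, in the steps computed for this set as this one was, that have two or more such bonds and are more negative at the transition state than at either end of the path; C8 is among the 95 with the lowest sum at the transition state.

With the four reacting atoms C1, C8, C3 and N5 arranged in a ring at the transition state, the calculation finds a 60.3 kcal/mol barrier in electronic energy above the separated molecules at ωB97M-V/def2-TZVP//B3LYP-D3(BJ)/def2-SVP in the gas phase.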